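The bonds to make and break read off `C[C@@:7](N)([OH:3])[C@@H:2](C)[OH:9]>>C[C@:7](N)([OH:9])[C@H:2](C)[OH:3]`: C7-O9 forms, C2-O3 forms, C7-O3 breaks, C2-O9 breaks. In this step two carbon-oxygen bonds form and two carbon-oxygen bonds break; the steps of its class, steps that start from one molecule, taken from two public data sets and computed anew, all share this pattern of bonds between the same elements. In the steps of one class the same bonds change and the same ones share an atom; the members have at most 9 non-hydrogen atoms. The reactant is an open chain of four carbons, a butanediol with an amino group, and it holds no ring. Its two inner carbons, C7 and C2, are bonded to each other. C7 bears a methyl group, an amino group and the hydroxyl oxygen O3, and it has no hydrogen. C2 bears a methyl group, one hydrogen and the hydroxyl oxygen O9. Each of these two carbons has four different groups on it, and both are drawn as stereocentres. The molecule is neutral and carries no formal charge. The two hydroxyl groups stand on neighbouring carbons. At the saddle point the reacting atoms C7, O3, C2 and O9 form a ring of four atoms. In the product C7 bears O9 and C2 bears O3, each as a hydroxyl group. The stereo marks of the drawing are reversed at C7 and at C2. The plain structures `C[C@@H](O)[C@](C)(N)O` and `C[C@H](O)[C@@](C)(N)O` are mirror images of each other. Electronic energies in the gas phase, barriers from the minimum at the reactant end of the path; both levels on geometries from B3LYP-D3(BJ)/def2-SVP. -5.7 kcal/mol: by so much this step's barrier moves from M06-2X/def2-TZVP, 84.1 kcal/mol, to ωB97M-V/def2-TZVP, 78.4 kcal/mol. The 127 steps of its class computed alike show -5.4 kcal/mol in the median for that change, eight of ten between -6.3 kcal/mol and -3.8 kcal/mol: this step lies inside that span. Add the class's median to a barrier at M06-2X/def2-TZVP: in eight of ten or more of these steps the sum lay within 1.6 kcal/mol of the barrier at ωB97M-V/def2-TZVP; on a next step of the class allow for as much. Left as it stands, this step's 84.1 kcal/mol at M06-2X/def2-TZVP lies 5.7 kcal/mol from its barrier at ωB97M-V/def2-TZVP; the class's median added gives a sum of 78.7 kcal/mol, 0.3 kcal/mol away: within the allowance. This step belongs to the 127 steps counted.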